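Four atoms form the ring at the saddle point in which the bonds change, and you can read them off this reaction: `C[O:7][CH:9](N)[CH:6]=[O:5]>>C[O:7][CH:6]1[O:5][CH:9]1N`. The steps classed with this one are steps that start from one molecule, taken from two public data sets and computed anew; they share one pattern of bonds with it: two carbon-oxygen bonds form, a carbon-oxygen bond breaks and a carbon-oxygen double bond becomes a single bond. In the steps of one class the same bonds change and the same ones share an atom; the members have at most 10 non-hydrogen atoms.

What do you start from? The reactant is an open chain with no formal charge, and its two key atoms are neighbouring carbons. C6 is an aldehyde carbon: it carries one hydrogen and a double bond to O5, and O5 is bonded to C6 alone. C9 carries one hydrogen, an amino group and O7, the oxygen of a methoxy group, so O7 links C9 to the methyl carbon.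

Which four atoms make up the ring? They are C6, O5, C9 and O7, in that order, and every side of the ring carries a change. Go round it with me. C6-O5 drops to a single bond. C9-O5 forms. C9-O7 breaks. C6-O7 forms.

And what is new in the product? It has a three-membered ring of C6, O5 and C9, in which O5 is the ring oxygen. C6 now bears the methoxy group and its hydrogen, while C9 bears the amino group and its hydrogen.

Measured from the minimum at the reactant end of the path, the two barriers share one level, B3LYP-D3(BJ)/def2-SVP in the gas phase, which also gave geometries and harmonic frequencies; in this class one molecule passes through the saddle point. A barrier with zero-point energy is the electronic barrier plus the change in the energy that vibrations retain at absolute zero. With zero-point energy the barrier of this step reads 39.2 kcal/mol, in electronic energy 40.3 kcal/mol: they differ by the correction, -1.1 kcal/mol. In the 65 steps counted for this class the median correction is -1.8 kcal/mol, four in five from -3.2 kcal/mol to -1.1 kcal/mol; this step's correction lies at the upper end of that range. With 1.8 kcal/mol taken off, the electronic barrier met the barrier with zero-point energy within 1.4 kcal/mol in at least four of five counted steps; the same serves for a further step of the class. Here: 40.3 kcal/mol less 1.8 kcal/mol leaves 38.5 kcal/mol, against 39.2 kcal/mol computed: 0.7 kcal/mol apart, inside the margin.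

How often such an estimate holds was counted on some computed cases of the class; for further cases it may hold less often.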